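`COCc1cccc([C:8]#[N+:1][S-:5])c1.Cl[C:7]#[CH:3]`

Let us put one position on the board: the ring carbon meta to the ring carbon that carries C8. Six groups take turns there: methoxymethyl, methoxycarbonyl, propanoyl, acetyl, ethoxy and acetoxy. For the methoxymethyl member we write `COCc1cccc([C:8]#[N+:1][S-:5])c1.Cl[C:7]#[CH:3]>>COCc1cccc(-[c:8]2[n:1][s:5][cH:3][c:7]2Cl)c1`, and the other five differ from it at that one position.

What do all six share? Each has the same chain on the aryl ring, with C8 bound to N1 and N1 bound to S5. Each meets the same alkyne, `[CH:3]#[C:7]Cl`, with chlorine on C7 and hydrogen on C3. C8-C7 forms and S5-C3 forms, two new bonds in all. Each product carries a five-membered ring holding one nitrogen and one sulfur.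

Now we read the differences off the drawings. Three ring carbons stand between the varied group and C8. We can sort the groups by the atom bound to the aryl ring: methoxymethyl, methoxycarbonyl, propanoyl and acetyl attach through carbon, while ethoxy and acetoxy attach through oxygen, as in `CCOc1cccc(C#[N+][S-])c1` and `CC(=O)Oc1cccc(C#[N+][S-])c1`. We can also sort by the carbonyl group: methoxycarbonyl, propanoyl, acetyl and acetoxy each hold one, and methoxymethyl and ethoxy hold none.

So, how high is the barrier in each member, and does anything else move along with it? Barriers are counted from the separated molecules; unless something else is named they are given in electronic energy, in the gas phase, at ωB97M-V/def2-TZVP//B3LYP-D3(BJ)/def2-SVP.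

We take the members in pairs. For the two groups that begin with our first two names, the barrier in electronic energy above the separated molecules at ωB97M-V/def2-TZVP//B3LYP-D3(BJ)/def2-SVP in the gas phase for the methoxymethyl member, 12.0 kcal/mol, and that for the methoxycarbonyl member, 12.0 kcal/mol, are about the same. Next we write up the two groups that differ by one methylene unit, where the barrier in electronic energy above the separated molecules at ωB97M-V/def2-TZVP//B3LYP-D3(BJ)/def2-SVP in the gas phase for the propanoyl member, 11.8 kcal/mol, and that for the acetyl member, 11.8 kcal/mol, are about the same. Then comes the pair bound through oxygen: the barrier in electronic energy above the separated molecules at ωB97M-V/def2-TZVP//B3LYP-D3(BJ)/def2-SVP in the gas phase for the ethoxy member, 12.8 kcal/mol, is higher than that for the acetoxy member, 11.7 kcal/mol. Over all six we note a range of 1.1 kcal/mol between the lowest and the highest value of the barrier in electronic energy above the separated molecules at ωB97M-V/def2-TZVP//B3LYP-D3(BJ)/def2-SVP in the gas phase in the series.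

Now one other quantity: how much energy does the whole reaction release in each member? We keep the same pairs on the board. The first pair gives a reaction energy for the methoxymethyl member of -90.8 kcal/mol in electronic energy between the separate, relaxed molecules of the two sides at ωB97M-V/def2-TZVP//B3LYP-D3(BJ)/def2-SVP in the gas phase and a reaction energy for the methoxycarbonyl member of -91.3 kcal/mol in electronic energy between the separate, relaxed molecules of the two sides at ωB97M-V/def2-TZVP//B3LYP-D3(BJ)/def2-SVP in the gas phase. In the second pair we write a reaction energy for the propanoyl member of -91.6 kcal/mol in electronic energy between the separate, relaxed molecules of the two sides at ωB97M-V/def2-TZVP//B3LYP-D3(BJ)/def2-SVP in the gas phase and a reaction energy for the acetyl member of -91.6 kcal/mol in electronic energy between the separate, relaxed molecules of the two sides at ωB97M-V/def2-TZVP//B3LYP-D3(BJ)/def2-SVP in the gas phase. The oxygen pair comes out with a reaction energy for the ethoxy member of -90.1 kcal/mol in electronic energy between the separate, relaxed molecules of the two sides at ωB97M-V/def2-TZVP//B3LYP-D3(BJ)/def2-SVP in the gas phase and a reaction energy for the acetoxy member of -91.1 kcal/mol in electronic energy between the separate, relaxed molecules of the two sides at ωB97M-V/def2-TZVP//B3LYP-D3(BJ)/def2-SVP in the gas phase.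

That leaves the saddle point itself. The bond orders are of Wiberg's kind, in the IAO basis and the charges are IAO charges, at B3LYP-D3(BJ)/def2-SVP. Where on the path does it sit? In the calculation, the transition state is early in all six members.

Which of the two new bonds has come further in the oxygen pair? For the ethoxy group, S5-C3 and C8-C7 are about equally far along at the transition state of the ethoxy member. The optimised structure has lengths of 2.38 Å for C8-C7 and 2.66 Å for S5-C3 at the transition state of the ethoxy member. Turning to the acetoxy group, at the transition state of the acetoxy member, S5-C3 and C8-C7 are about equally far along. Its optimised structure has lengths of 2.38 Å for C8-C7 and 2.66 Å for S5-C3 at the transition state of the acetoxy member.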